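One ketene, `CC(Cl)=C=O`, bears a methyl group and a chlorine atom on its terminal carbon; the other, `O=C=CC(F)(F)F`, bears a hydrogen atom and a trifluoromethyl group on its terminal carbon. The reaction as labelled is `C[C:3](Cl)=[C:7]=O.FC(F)(F)C=[C:1]=[O:9]>>C[C@@:3]1(Cl)[C:7](=O)[O:9]/[C:1]1=C\C(F)(F)F`. In the chlorinated ketene, C3 is the terminal carbon with the methyl group and the chlorine atom, and C7 is the central carbon, double-bonded to C3 and to its own oxygen. In the fluorinated ketene, C1 is the central carbon and O9 is its oxygen, and the carbon next to C1 holds the hydrogen atom and the trifluoromethyl group. Each central carbon thus stands between two double bonds.

The product `C[C@@:3]1(Cl)[C:7](=O)[O:9]/[C:1]1=C\C(F)(F)F` contains a four-membered ring of three carbons and one oxygen. Its ring runs from C3 to C7, on to O9, on to C1 and back to C3. Reading the two sides against each other, C3-C1 is a new bond joining the chlorinated carbon to the central carbon of the other ketene. C7-O9 is a new bond joining the central carbon of the chlorinated ketene to the oxygen of the fluorinated one. C3-C7 drops to a single bond, and C1-O9 drops to a single bond. Two bonds form, none breaks, and no hydrogen atom moves. C7 keeps its own oxygen as a carbonyl group, so C7 and O9 make up an ester group inside the ring. C1 keeps its double bond to the carbon with the trifluoromethyl group, and that double bond now stands outside the ring. C3 ends as a ring carbon with four different neighbours: the methyl group, the chlorine atom, C7 and C1. How high is the barrier to this union of the two ketenes?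

No structure was relaxed in a solvent: each number there rests on single points at the gas-phase geometries and is set against the gas phase; energies are electronic, at B3LYP-D3(BJ)/def2-SVP, the barrier counted from the complex of the two partners; 0.5 kcal/mol or less counts as about the same. For this step the calculation finds a barrier of 18.4 kcal/mol in the gas phase. Acetonitrile lowers the barrier by 6.4 kcal/mol in the conductor-like model and lowers it by 6.0 kcal/mol in SMD. Toluene lowers the barrier by 3.4 kcal/mol in the conductor-like model and lowers it by 2.8 kcal/mol in SMD. Acetonitrile leaves the barrier 3.0 kcal/mol below where toluene leaves it, both in the conductor-like model. The charges are IAO charges. As drawn, the labelled atoms are C3 and C7 of the chlorinated ketene and C1 and O9 of the fluorinated one; C3-C1 and C7-O9 form, and C3-C7 and C1-O9 drop to single bonds. Signs aside, the labelled atoms bear about as much charge at the transition state as at the reactant end of the path. Of every 100 steps computed alike whose labelled atoms bear about as much charge, signs aside, at the transition state, acetonitrile in the conductor-like model lowers the barrier in 51, leaves it about the same in 33 and raises it in 16: this step is one of the 51 with the lower barrier; in SMD acetonitrile lowers this step's barrier.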